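In `C[C:8](=[CH2:5])[CH-:2][N+:9]#[C:1]c1ccc(C(F)(F)F)cc1>>C[C:8]1=[CH:2][N:9]=[C:1](c2ccc(C(F)(F)F)cc2)[CH2:5]1`, the bond to be made is C1-C5, and no bond has to be broken. The step drawn here, read from left to right, is a 1,5-electrocyclisation of a C-vinyl nitrile ylide. The two molecules are isomers. The reactant is an open chain whose five reacting atoms run C5, C8, C2, N9, C1. C5 is a methylene end, joined to C8 by a double bond. C8 carries a methyl group and is joined by a single bond to C2. C2 carries one hydrogen and the formal negative charge. N9, bonded to C2, carries the formal positive charge and is joined to C1 by a triple bond. C1 has two neighbours in the reactant: N9 and a phenyl ring, which bears a trifluoromethyl group para to C1. The new bond C1-C5 links the two ends of the chain and closes a five-membered ring of four carbons and one nitrogen. In the product, C1 has three neighbours, and C5 is a ring methylene between C1 and C8. C1-N9 drops to a double bond, C8-C5 drops to a single bond, and C2-C8 rises to a double bond. The product carries no formal charge on any atom. Its ring holds two double bonds, C1-N9 and C2-C8, and C5 is its one ring atom bearing two hydrogens. Both levels are run on one set of geometries, from B3LYP-D3(BJ)/def2-SVP; the energies are electronic, in the gas phase; by reaction energy is meant the difference between the reactant and the product, each at its lowest located minimum. This step's reaction energy is -47.4 kcal/mol at M06-2X/def2-TZVP and -50.8 kcal/mol at ωB97M-V/def2-TZVP; the shift is -3.4 kcal/mol. In this class, with 99 steps counted, the median shift is -3.9 kcal/mol, with eight of ten between -4.2 kcal/mol and -3.2 kcal/mol; among those counted, this step lies inside that span. With a further step of this class in hand, the estimate of the reaction energy at ωB97M-V/def2-TZVP is the value at M06-2X/def2-TZVP less 3.9 kcal/mol, with a margin of 0.7 kcal/mol, as far as that span reaches from the median; that margin is on the change of level alone. For this step the rule yields -47.4 kcal/mol less 3.9 kcal/mol, that is -51.3 kcal/mol; at ωB97M-V/def2-TZVP the calculation gives -50.8 kcal/mol; the difference, 0.5 kcal/mol, is inside the margin.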